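In `COC(=O)C[C:7]1=[CH:1][CH:8]=[CH:4][C:9](C)(C)[S:3]1`, two methyl groups sit on C9, the saturated ring carbon bonded to S3, and a methylene group carrying the ester group sits on C7, the other ring neighbour of S3. The six-membered ring holds S3, C7, C1, C8, C4 and C9, with ring double bonds at C1-C7 and C4-C8. The reaction as drawn is `COC(=O)C[C:7]1=[CH:1][CH:8]=[CH:4][C:9](C)(C)[S:3]1>>COC(=O)C[C:7](/[CH:1]=[CH:8]\[CH:4]=[C:9](C)C)=[S:3]`. The step drawn here, read from left to right, is a six-electron ring opening of a 2H-thiopyran, in which the bond from sulfur to the saturated ring carbon breaks, to an open-chain thiocarbonyl compound with a cis middle double bond. The S3-C9 bond breaks, S3-C7 rises to a double bond, C1-C7 and C4-C8 each drop to a single bond, and C8-C1 and C9-C4 each rise to a double bond.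

From these structures the forecaster reasoned that the two methyl groups should push toward the open form. They would make the breaking bond a tertiary one and leave a trisubstituted double bond at the chain end. They should also lower the barrier. The ester-bearing methylene group was expected to act as a spectator. The forecaster reasoned that a carbon-sulfur double bond should be weak beside a carbon-sulfur single bond plus a carbon-carbon double bond, so the open thiocarbonyl compound should lie uphill. Conjugation through the whole diene should take some of that penalty back. The forecaster pictured a long and partly broken carbon-sulfur bond and a strongly twisted diene chain at the transition state, and it reasoned that these should keep the barrier up.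

For the numbers, unless the sentence names something else, read every energy as electronic energy at ωB97M-V/def2-TZVP on geometries from B3LYP-D3(BJ)/def2-SVP in the gas phase and every barrier as measured from the reactant at its lowest located minimum. The calculation finds a 32.8 kcal/mol barrier at ωB97M-V/def2-TZVP//B3LYP-D3(BJ)/def2-SVP in the gas phase, in electronic energy, above the reactant at its lowest located minimum. The blind forecast of 27.0 kcal/mol for the barrier in electronic energy above the reactant at its lowest located minimum at ωB97M-V/def2-TZVP//B3LYP-D3(BJ)/def2-SVP in the gas phase was 5.8 kcal/mol too low.

Zero-point energy is the vibrational energy that a molecule keeps even in its lowest vibrational level. With that term the climb comes to a 31.7 kcal/mol barrier at ωB97M-V/def2-TZVP//B3LYP-D3(BJ)/def2-SVP in the gas phase, in electronic energy with zero-point energy, above the reactant at its lowest located minimum. At B3LYP-D3(BJ)/def2-SVP in the gas phase, electronic energy with zero-point energy in place of electronic energy lowers the barrier, counted from the reactant at its lowest located minimum, by 1.1 kcal/mol. Enthalpy brings a 31.7 kcal/mol barrier at ωB97M-V/def2-TZVP//B3LYP-D3(BJ)/def2-SVP in the gas phase, in enthalpy, above the reactant at its lowest located minimum. Free energy comes next, with a 31.1 kcal/mol barrier at ωB97M-V/def2-TZVP//B3LYP-D3(BJ)/def2-SVP in the gas phase, in free energy (harmonic, 1 atm), above the reactant at its lowest located minimum. The low-mode treatment yields a 31.3 kcal/mol barrier at ωB97M-V/def2-TZVP//B3LYP-D3(BJ)/def2-SVP in the gas phase, in free energy (low modes after Grimme, 1 atm), above the reactant at its lowest located minimum. The change of standard state brings a 31.1 kcal/mol barrier at ωB97M-V/def2-TZVP//B3LYP-D3(BJ)/def2-SVP in the gas phase, in free energy (harmonic, 1 M), above the reactant at its lowest located minimum and a 31.3 kcal/mol barrier at ωB97M-V/def2-TZVP//B3LYP-D3(BJ)/def2-SVP in the gas phase, in free energy (low modes after Grimme, 1 M), above the reactant at its lowest located minimum.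

From where is the climb counted? The path itself offers a starting point of its own, and from there the count yields a 31.7 kcal/mol barrier at ωB97M-V/def2-TZVP//B3LYP-D3(BJ)/def2-SVP in the gas phase, in electronic energy, above the minimum at the reactant end of the path.

Now the end point of the step. The ring opening has a reaction energy of 20.2 kcal/mol at ωB97M-V/def2-TZVP//B3LYP-D3(BJ)/def2-SVP in the gas phase, in electronic energy, between the reactant and the product, each at its lowest located minimum. The blind forecast of 8.0 kcal/mol for the reaction energy in electronic energy between the reactant and the product, each at its lowest located minimum at ωB97M-V/def2-TZVP//B3LYP-D3(BJ)/def2-SVP in the gas phase was 12.2 kcal/mol too low. The path has a reaction energy of 22.3 kcal/mol at ωB97M-V/def2-TZVP//B3LYP-D3(BJ)/def2-SVP in the gas phase, in electronic energy, between the minima at the two ends of the path. The geometry level has a reaction energy of 16.5 kcal/mol at B3LYP-D3(BJ)/def2-SVP in the gas phase, in electronic energy, between the minima at the two ends of the path.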